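Question: for the rearrangement `C[C:9]1=[C:5](N)[CH:1]([O:4]O)C1>>C[C:9]12C[CH:1]1[C:5]2(N)[O:4]O`, what would one forecast for the barrier and the transition state from the structures alone, and what does the calculation give?

On seeing the structures, the forecaster thought of a displacement inside one molecule. The reactant `C[C:9]1=[C:5](N)[CH:1]([O:4]O)C1` is a four-membered ring with a double bond between C5 and C9. C5 bears the amino group, C9 the methyl group, and C1 the hydroperoxy group through O4. In the product `C[C:9]12C[CH:1]1[C:5]2(N)[O:4]O` the C1-C9 bond forms across the ring, the C1-O4 bond breaks, and the C5-O4 bond forms, so the hydroperoxy group moves from C1 to the neighbouring C5. The forecaster reasoned that the amino group would push electron density through the double bond toward C9. It reasoned that C9 would then attack C1 while O4 departs and is handed over to C5.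

The forecaster judged every part of this motion to be costly. It argued that the two carbons to be joined lie across a small ring, and that the product with its two fused three-membered rings should be poor in stability. It thought that the peroxide oxygen would be a reluctant leaving group on a carbon that it mistakenly took to be unactivated, though C1 is in fact allylic. It assumed that separated charge would go unscreened with no medium around, so that the amino group could make up for only a part of the cost. The forecaster concluded that the barrier should be high. It inferred a late transition state, since bonding would have to be developed before the energy could turn over. At such a point the forecaster expected C1-C9 to be drawn in below the cross-ring separation of the reactant, and it expected C1-O4 to be stretched to the point of being largely broken.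

Now the calculation, beginning with the geometry. The reacting atoms form a ring of four atoms at the saddle point, and the optimised structure there has C1-C9 at 1.79 Å at the transition state. The forecast of 1.80 Å for C1-C9 came out 0.01 Å too long, which counts as a hit. The departing oxygen starts from C1-O4 at 1.42 Å at the reactant end of the path, and the saddle point shows C1-O4 at 2.41 Å at the transition state. On this length, the forecast of 2.05 Å for C1-O4 came out 0.36 Å too short. The bond to the new partner of the oxygen stands at C5-O4 at 2.27 Å.

Next comes the energy, with its convention: barriers are counted from the minimum at the reactant end of the path; unless something else is named they are given in electronic energy, in the gas phase, at ωB97M-V/def2-TZVP//B3LYP-D3(BJ)/def2-SVP. The climb comes out as a 70.8 kcal/mol barrier in electronic energy above the minimum at the reactant end of the path at ωB97M-V/def2-TZVP//B3LYP-D3(BJ)/def2-SVP in the gas phase. For the height, the blind forecast of 42.0 kcal/mol for the barrier in electronic energy above the minimum at the reactant end of the path at ωB97M-V/def2-TZVP//B3LYP-D3(BJ)/def2-SVP in the gas phase came out 28.8 kcal/mol too low. The other end of the path lies at a reaction energy of 14.8 kcal/mol in electronic energy between the minima at the two ends of the path at ωB97M-V/def2-TZVP//B3LYP-D3(BJ)/def2-SVP in the gas phase.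

How far have the bonds come at the top? Here by bond order is meant the Wiberg bond order in the IAO basis, by charge the IAO charge, at B3LYP-D3(BJ)/def2-SVP. In the computed bond orders, C1-C9 stands at 52% of its change in bond order at the transition state, and C1-O4 stands at 87% of its change in bond order. For the remaining bond, C5-O4 stands at 15% of its change in bond order. On average the three forming and breaking bonds stand at 51% of their change in bond order. As to the place of the saddle point on the path, the blind forecast that the transition state would be late does not hold: the transition state is central.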